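Look at this reaction with me: `C[C:9](=O)[O:6]/[CH:3]=[C:1](/Oc1ccccc1)[C:7](C)=[O:8]>>C[C:9](=O)[O:8]/[C:7](C)=[C:1](/Oc1ccccc1)[CH:3]=[O:6]`. The bond O8-C9 has to form and the bond O6-C9 has to break. That is one bond made and one bond broken, and both sit at C9, the carbon of the acetyl group. What does that amount to? The acetyl group leaves one oxygen and ends up on another oxygen of the same molecule. Nothing comes in from outside and nothing leaves, so the left side and the right side are isomers.

Now trace the chain between the two oxygens. You go from O6 to C3, from C3 to C1, from C1 to C7, and from C7 to O8, so three carbons stand between them. On the left, O6 carries the acetyl group by a single bond, C3 and C1 share a double bond, and C7 and O8 form a ketone. What happens to those bonds when C9 changes partners? O8 takes on a new single bond to C9, so O8-C7 drops to a single bond. O6 gives up C9, so C3-O6 rises to a double bond. In the middle of the chain, C1-C3 drops to a single bond and C7-C1 rises to a double bond. On the right, C3 is now a formyl carbon.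

What stays untouched? The phenoxy group stays on C1, the methyl group stays on C7, the hydrogen stays on C3, and the acetyl group keeps its own methyl group and its carbonyl oxygen. Read the two sides again: the two ends of the chain swap roles, and they differ by one substituent, hydrogen on C3 and methyl on C7. So how high is the pass that takes C9 across?

No structure was relaxed in a solvent: each number there rests on single points at the gas-phase geometries and is set against the gas phase; energies are electronic, at B3LYP-D3(BJ)/def2-SVP, the barrier counted from the minimum at the reactant end of the path; 0.5 kcal/mol or less counts as about the same. The calculation gives the passage of C9 from O6 to O8 a barrier of 14.5 kcal/mol in the gas phase. In the conductor-like model acetonitrile raises the barrier by 0.2 kcal/mol and toluene raises it by 0.1 kcal/mol: both count as about the same as in the gas phase. In SMD acetonitrile lowers the barrier by 0.2 kcal/mol and toluene lowers it by 0.3 kcal/mol: both count as about the same as in the gas phase. The conductor-like model and SMD lie within 0.5 kcal/mol of each other in the barrier, for each solvent. Charges are IAO charges. The labelled atoms are the acetyl carbon C9, the oxygens O6 and O8, and the chain carbons C3, C1 and C7, where O8-C9 forms, O6-C9 breaks, C7-C1 and C3-O6 rise to double bonds, and O8-C7 and C1-C3 drop to single bonds. At the transition state the labelled atoms bear about as much charge, signs aside, as at the reactant end of the path. Of every 100 steps computed alike whose labelled atoms bear about as much charge, signs aside, at the transition state, acetonitrile in the conductor-like model lowers the barrier in 46, leaves it about the same in 36 and raises it in 18: this step is one of the 36 with about the same barrier; in SMD acetonitrile leaves this step's barrier about the same.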